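Start with what you can read straight off the drawing, the groups on and next to the reacting atoms: `c1ccc([C:6]2=[CH:9]CCC[C@H:4]2[N:7]=[N+:5]=[N-:2])nc1>>c1ccc([C:6]2=[CH:4]CCC[C@@H:9]2[N:2]=[N+:5]=[N-:7])nc1`. What sits on C4 in the molecule on the left? One hydrogen and the azide group, bonded through N7, with N5, the formally positive nitrogen, at its centre and N2 as its terminal atom. And next to C4? That is C6, which carries a pyridine ring, joined through the ring carbon beside the pyridine nitrogen, and which is double-bonded to C9. C9 bears one hydrogen. Three methylene groups link C9 back to C4, and the carbon ring they complete is six-membered.

The step drawn here, read from left to right, is a [3,3]-sigmatropic shift of an allylic azide (Winstein rearrangement). The two sides of this step are mirror images of one molecule, which a drawing without stereo marks does not show: the step is degenerate.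

Which bonds change, then? Follow the chain N2, N5, N7, C4, C6, C9 from one end to the other. N7-C4 breaks. N2-C9 forms, a new bond between the two ends of that chain. Between them, C6-C9 drops to a single bond and C4-C6 rises to a double bond. What does the molecule on the right look like at the reacting atoms? C9 carries one hydrogen and the azide group, bonded through N2. N7 is the terminal atom of that group and bears the formal negative charge, which N2 bears on the left.

A barrier is counted from the reactant at its lowest located minimum; one level serves throughout, B3LYP-D3(BJ)/def2-SVP, and the energies are electronic; the structures are the gas-phase ones throughout, and a solvent model is laid on them in single-point calculations. This step's barrier stands at 24.3 kcal/mol in the gas phase and at 22.1 kcal/mol in a conductor-like polarizable continuum model of acetonitrile; the shift with the change of medium is -2.2 kcal/mol. Across the 140 steps counted in this class, the shift of the barrier has -1.7 kcal/mol as its median and -2.6 kcal/mol to -0.7 kcal/mol as the span of eight in ten; this step, itself not counted, lies within that span; this step carries the note above, and most steps with such a note were left out of such counts. For a further step that belongs to this class, the barrier in the conductor-like model of acetonitrile is estimated as the one in the gas phase less 1.7 kcal/mol; the margin on that is 1.0 kcal/mol (so far does the span reach from its median); what the margin covers is the shift's spread among the counted steps, not a model's error; at 1.0 kcal/mol the margin is over half of the median's 1.7 kcal/mol: the rule says which way the barrier shifts rather than how far. Taking this step as the case, 24.3 kcal/mol less 1.7 kcal/mol is 22.6 kcal/mol, beside 22.1 kcal/mol computed in the conductor-like model of acetonitrile, a distance of 0.5 kcal/mol, inside the margin; without the 1.7 kcal/mol of the rule the gap is 2.2 kcal/mol.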